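In `C[NH:8][CH2:1][C:2](C)(C)[O:4]N` the nitrogen N8 sits on the methylene carbon C1 and the oxygen O4 sits on the neighbouring carbon C2, which also carries two methyl groups. In `C[NH:8][C:2](C)(C)[CH2:1][O:4]N` the two heteroatoms have changed places. C2-N8 forms and C1-O4 forms, while C2-O4 breaks and C1-N8 breaks. The four reacting atoms close a ring of four at the transition state. Which other reactions change the same four bonds, and what can they tell about this one before its own saddle point is looked at?

The class is defined by the bonds that form and break (C2-N8 and C1-O4 form, and C2-O4 and C1-N8 break), by one reactant molecule and by the RGD1 data set, computed anew at B3LYP-D3(BJ)/def2-SVP; nothing else is shared by rule. The numbers of the class are counted over the 52 reactions of this class from the RGD1 data set that we have computed anew, each with a path of our own that joins its two ends.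

How high do the barriers of that set lie? A convention comes ahead of the number: unless something else is named, an energy here is an electronic energy at ωB97M-V/def2-TZVP on geometries from B3LYP-D3(BJ)/def2-SVP in the gas phase, and a barrier is counted from the minimum at the reactant end of the path. Counted in this way, the set has a median barrier of the class of 80.5 kcal/mol in electronic energy above the minimum at the reactant end of the path. For the energy between the two ends of the path, the set has a median reaction energy of the class of 0.1 kcal/mol in electronic energy. The median is the anchor, and it is not this reaction's barrier.

What does the card say for the present swap of nitrogen and oxygen? Here the class card's estimate of 80.3 kcal/mol for the barrier in electronic energy above the minimum at the reactant end of the path at ωB97M-V/def2-TZVP//B3LYP-D3(BJ)/def2-SVP in the gas phase, made without this reaction, came out 1.0 kcal/mol too low. How good is such a reading over the whole set? The test gives a mean absolute error of 4.8 kcal/mol for the card's own estimate of the barrier in electronic energy (the median of the other members), each member left out in turn.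

What does the case itself cost? For this reaction the calculation finds an 81.3 kcal/mol barrier in electronic energy above the minimum at the reactant end of the path at ωB97M-V/def2-TZVP//B3LYP-D3(BJ)/def2-SVP in the gas phase. The exchange ends with a reaction energy of 3.7 kcal/mol in electronic energy between the minima at the two ends of the path at ωB97M-V/def2-TZVP//B3LYP-D3(BJ)/def2-SVP in the gas phase.

Now the geometry. Where do the two bonds to oxygen stand at the saddle points of the set? The bond that breaks shows a median C2-O4 length of 2.32 Å at the transition states of the class and a 90th-percentile C2-O4 length of 2.44 Å. The bond that forms reaches a 90th-percentile C1-O4 length of 2.43 Å. On the nitrogen side the set has a 10th-percentile C2-N8 length of 1.56 Å.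

How do these translate into estimates for this molecule? For the new bond to nitrogen, the class card's estimate of 1.69 Å for C2-N8 at the transition state, made without this reaction, came out 0.02 Å too short. For the new bond to oxygen, the class card's estimate of 2.27 Å for C1-O4 at the transition state, made without this reaction, came out exactly right. For the old bond to oxygen, the class card's estimate of 2.32 Å for C2-O4 at the transition state, made without this reaction, came out 0.16 Å too short. For the old bond to nitrogen, the class card's estimate of 1.68 Å for C1-N8 at the transition state, made without this reaction, came out 0.06 Å too long.

The optimised saddle point itself has C2-N8 at 1.71 Å and C1-O4 at 2.27 Å and C2-O4 at 2.48 Å and C1-N8 at 1.62 Å at the transition state. Which of the two distances from oxygen to carbon is the longer one? In the optimised structure, C2-O4 at the transition state, 2.48 Å, is longer than C1-O4, 2.27 Å.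

How far has each bond come along its own change? For this question, bond orders are Wiberg bond orders in the IAO basis, at B3LYP-D3(BJ)/def2-SVP. By that measure C2-O4 is further along than C2-N8 at the transition state, and at the transition state, C2-N8 is further along than C1-N8. At the methylene end, C1-N8 is further along than C1-O4 at the transition state. Where on the path does the saddle point lie as a whole? By the calculation, the transition state is central.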